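`CC(C)(C)/[CH:6]=[CH:7]\[O:9][CH2:1][C:2]#[CH:3]`

What is the barrier of the step below, and how many numbers can that one word stand for?

Six atoms make up the ring in which the bonds change, C1, C2, C3, C6, C7 and O9, and the reaction as drawn is `CC(C)(C)/[CH:6]=[CH:7]\[O:9][CH2:1][C:2]#[CH:3]>>CC(C)(C)[C@@H:6]([CH:3]=[C:2]=[CH2:1])[CH:7]=[O:9]`. The tert-butyl group stands on C6. Reading the two sides against each other, C6-C3 forms and O9-C1 breaks. C7-O9 rises to a double bond and C6-C7 drops to a single bond. C1-C2 rises to a double bond, and C2-C3, a triple bond on the left, is a double bond on the right. C2 ends as the middle carbon of the allene unit, between C1 and C3. As drawn, from left to right, this step is a propargyl Claisen-type [3,3]-sigmatropic rearrangement to an allene.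

Three questions are open. How high is the saddle point above the reactant? How does that height move from one kind of energy to the next? From which minimum is it counted?

Barriers are counted from the reactant at its lowest located minimum; unless something else is named they are given in electronic energy, in the gas phase, at ωB97M-V/def2-TZVP//B3LYP-D3(BJ)/def2-SVP. For this step the calculation gives a barrier in electronic energy above the reactant at its lowest located minimum at ωB97M-V/def2-TZVP//B3LYP-D3(BJ)/def2-SVP in the gas phase that comes to 32.2 kcal/mol. This is the bare electronic energy, the start of the ladder.

Zero-point energy is the vibrational energy that a molecule keeps even in its lowest vibrational state. With that term included, the step shows a barrier in electronic energy with zero-point energy above the reactant at its lowest located minimum at ωB97M-V/def2-TZVP//B3LYP-D3(BJ)/def2-SVP in the gas phase that comes to 30.9 kcal/mol. Going from electronic energy to electronic energy with zero-point energy at B3LYP-D3(BJ)/def2-SVP in the gas phase lowers the barrier, counted from the reactant at its lowest located minimum, by 1.3 kcal/mol. The next rung is enthalpy, with a barrier in enthalpy above the reactant at its lowest located minimum at ωB97M-V/def2-TZVP//B3LYP-D3(BJ)/def2-SVP in the gas phase that comes to 30.3 kcal/mol. Going from electronic energy to enthalpy at B3LYP-D3(BJ)/def2-SVP in the gas phase lowers the barrier, counted from the reactant at its lowest located minimum, by 1.9 kcal/mol. The harmonic treatment of free energy yields a barrier in free energy (harmonic, 1 atm) above the reactant at its lowest located minimum at ωB97M-V/def2-TZVP//B3LYP-D3(BJ)/def2-SVP in the gas phase that comes to 32.9 kcal/mol. Going from electronic energy to free energy (harmonic, 1 atm) at B3LYP-D3(BJ)/def2-SVP in the gas phase moves the barrier, counted from the reactant at its lowest located minimum, by 0.7 kcal/mol, which counts as about the same. Low modes can be handled in a second way, after Grimme, and that treatment yields a barrier in free energy (low modes after Grimme, 1 atm) above the reactant at its lowest located minimum at ωB97M-V/def2-TZVP//B3LYP-D3(BJ)/def2-SVP in the gas phase that comes to 32.0 kcal/mol. The last setting on this ladder is the standard state. Changing the standard state brings a barrier in free energy (low modes after Grimme, 1 M) above the reactant at its lowest located minimum at ωB97M-V/def2-TZVP//B3LYP-D3(BJ)/def2-SVP in the gas phase that comes to 32.0 kcal/mol. For the harmonic treatment, the same change brings a barrier in free energy (harmonic, 1 M) above the reactant at its lowest located minimum at ωB97M-V/def2-TZVP//B3LYP-D3(BJ)/def2-SVP in the gas phase that comes to 32.9 kcal/mol.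

From where is the barrier counted? The step starts from one molecule, so the count starts from that molecule. The minimum at the reactant end of the path is a starting point of its own. From there the calculation finds a barrier in electronic energy above the minimum at the reactant end of the path at ωB97M-V/def2-TZVP//B3LYP-D3(BJ)/def2-SVP in the gas phase that comes to 32.2 kcal/mol.

Where does the step lead? The drawn product is `C=C=C[C@@H](C=O)C(C)(C)C`. The calculation has a reaction energy of -24.6 kcal/mol in electronic energy between the minima at the two ends of the path at B3LYP-D3(BJ)/def2-SVP in the gas phase. The step shows a reaction energy of -22.9 kcal/mol in electronic energy between the minima at the two ends of the path at ωB97M-V/def2-TZVP//B3LYP-D3(BJ)/def2-SVP in the gas phase.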